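`CC(=O)c1ccc([C@H:6]2[CH:8]=[CH:2][CH2:5][O:1][S@:9]2=O)cc1>>CC(=O)c1ccc(/[CH:6]=[CH:8]/[CH:2]=[CH2:5])cc1.O=[S:9]=[O:1]`

`O=[S@@:9]1[O:1][CH2:5][CH:2]=[CH:8][C@@H:6]1c1ccco1>>O=[S:9]=[O:1].c1coc(/[CH:6]=[CH:8]/[CH:2]=[CH2:5])c1`

The pair shown is made of two reactions of a single class: from left to right as drawn, a retro-hetero-Diels-Alder loss of sulfur dioxide from a sultine to a diene each time.

In the 4-acetylphenyl member and the 2-furyl member alike, the left-hand side is one molecule, a six-membered sultine ring of the atoms S9, O1, C5, C2, C8 and C6, and the right-hand side is two molecules, a diene and sulfur dioxide. In the ring, S9 carries an exocyclic oxygen and is bonded to O1 and C6, C5 is a methylene carbon bonded to O1, and C2 and C8 are joined by the ring's double bond. Two ring bonds are gone on the right-hand side: C6-S9 breaks and C5-O1 breaks. C6-C8 rises to a double bond, and C2-C5 rises to a double bond. C8-C2 drops to a single bond, which now links these two double bonds into the diene, with a methylene end at C5. O1-S9 rises to a double bond, and O1 leaves the ring as one of the two oxygens of sulfur dioxide. C6 and S9 are stereocentres on the left-hand side and neither is one on the right-hand side, where the C6-C8 double bond is drawn trans. The one group that is changed stands on C6, an atom whose bonds change, on each side. In the 4-acetylphenyl member it is a benzene ring bearing an acetyl group para to C6. In the 2-furyl member it is a furan ring, bonded to C6 through the ring carbon next to the furan oxygen. On the left-hand side C6 bears this group beside S9, C8 and a hydrogen; on the right-hand side C6 is the diene's substituted end.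

Only the medium changes; the reaction energies stay electronic and at B3LYP-D3(BJ)/def2-SVP; right-hand side less left-hand side, taken between the separate, relaxed molecules of the two sides: that is either member's reaction energy; the structures of reactants and products were optimised once, in the gas phase, and both media use them; which member has the lower, that is the more negative, reaction energy is said only for differences above 1.0 kcal/mol.

In the gas phase the 4-acetylphenyl member shows a reaction energy of 11.4 kcal/mol, the 2-furyl member one of 8.1 kcal/mol; the difference comes to 3.3 kcal/mol, and the lower value belongs to the 2-furyl member.

Taken in a conductor-like polarizable continuum model of toluene, the reaction energy is 11.0 kcal/mol in the 4-acetylphenyl member's case and 8.0 kcal/mol in the 2-furyl member's; the two differ by 3.0 kcal/mol, with the 2-furyl member the lower.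

On paper, the 2-furyl member's reaction forwards and the 4-acetylphenyl member's backwards add up to an exchange, whose energy is the 2-furyl member's reaction energy less the 4-acetylphenyl member's.

The 4-acetylphenyl member's reaction energy shifts by -0.4 kcal/mol between the gas phase and the conductor-like model of toluene; the 2-furyl member's shifts by -0.1 kcal/mol; the difference reads -3.3 kcal/mol in the gas phase and -3.0 kcal/mol in the conductor-like model of toluene and so changes by 0.3 kcal/mol.

For this class the count runs over 240 pairs, which draw on 221 reactions: one reaction energy shifts by 0.3 kcal/mol and a pair's difference by 0.2 kcal/mol (median sizes); in eight pairs out of ten the difference changes by 0.4 kcal/mol at most; ranking is possible in the gas phase for 132 pairs: in the conductor-like model of toluene the ranking comes out the same in 125, opposite in none, too close to call in 7; this pair was itself counted.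

Looking ahead to the next pair of this class, carry the difference in the gas phase over unchanged; eight times out of ten the difference in the conductor-like model of toluene lies within 0.4 kcal/mol of that; of the 132 ranked pairs the ranking survives in 125; the 0.2 kcal/mol of a difference compares with 0.3 kcal/mol for a reaction energy on its own: larger, though not double; the 0.4 kcal/mol reflects how the differences scatter, not how accurate the continuum model is.

This pair: a change of 0.3 kcal/mol in the difference, within the 0.4 kcal/mol that covers eight pairs in ten; the ranking is the same both times: the 2-furyl member lies lower in the gas phase and in the conductor-like model of toluene.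

How often such an estimate holds was counted on some computed cases of the class; for further cases it may hold less often.

A basis as small as def2-SVP describes oxidised sulfur poorly. B3LYP-D3(BJ)/def2-SVP puts the gas-phase reaction energies too high: on the same geometries ωB97M-V/def2-TZVP gives +6.2 kcal/mol for the 4-acetylphenyl member and +3.5 kcal/mol for the 2-furyl member.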